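`Fc1ccccc1[C:6]#[N+:4][O-:3].C[C:2](F)=[CH2:5]`

Which bonds have to be made and which broken, with C6, N4 and O3 on one side and C2 and C5 on the other, in `Fc1ccccc1[C:6]#[N+:4][O-:3].C[C:2](F)=[CH2:5]>>C[C@@:2]1(F)[C:6](c2ccccc2F)=[N:4][O:3][CH2:5]1`? As drawn, from left to right, this step is a 1,3-dipolar cycloaddition of a nitrile oxide to an alkene.

What changes between the labelled atoms? Two bonds form, C6-C2 and O3-C5. No bond breaks outright. C6-N4 drops from a triple bond to a double bond, and C2-C5 drops from a double bond to a single bond. O3-N4 is drawn as a single bond on both sides of the arrow.

What does each molecule bring to the step? The nitrile oxide `[O-:3][N+:4]#[C:6]c1ccccc1F` offers the chain C6, N4, O3, with a formal positive charge on N4 and a formal negative charge on O3. C6 carries a benzene ring, and that ring has a fluorine atom on the carbon next to the point of attachment. The alkene `[CH2:5]=[C:2](C)F` offers C2 and C5. C5 is a methylene end with two hydrogens, and C2 carries a methyl group and a fluorine atom.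

Which end meets which? As drawn, the oxygen end of the chain, O3, bonds to the methylene end, C5, and C6 bonds to the substituted carbon, C2.

What is new in the product? `C[C@:2]1(F)[CH2:5][O:3][N:4]=[C:6]1c1ccccc1F` holds a five-membered ring of C2, C6, N4, O3 and C5, and it carries no formal charges. C2 now bears four different groups, namely methyl, fluorine, C5 and C6, and it is drawn with one configuration.

Counted from the separated molecules: electronic energies, gas phase, geometries from B3LYP-D3(BJ)/def2-SVP throughout. +5.0 kcal/mol: by so much this step's barrier moves from B3LYP-D3(BJ)/def2-SVP, 13.7 kcal/mol, to ωB97M-V/def2-TZVP, 18.7 kcal/mol. That move has a median of +4.9 kcal/mol in its class (1,453 steps computed alike) and runs from +3.8 kcal/mol to +5.7 kcal/mol in eight of ten: this step lies inside that span. The barrier at B3LYP-D3(BJ)/def2-SVP with the class's median added came within 1.1 kcal/mol of the barrier at ωB97M-V/def2-TZVP in eight of ten or more of these steps: allow for as much on a next step of the class. For this step the sum is 18.6 kcal/mol and the barrier at ωB97M-V/def2-TZVP 18.7 kcal/mol: 0.1 kcal/mol apart, within the allowance.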